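`N#C[C:8]#[N+:1][O-:3].COC(=O)[C:5]1=[CH:4]CCC1=O`

The ring of atoms in which the bonds change has five members at the saddle point: C8, N1, O3, C4 and C5. Which molecules bring these atoms? The reaction as drawn is `N#C[C:8]#[N+:1][O-:3].COC(=O)[C:5]1=[CH:4]CCC1=O>>COC(=O)[C@:5]12C(=O)CC[C@H:4]1[O:3][N:1]=[C:8]2C#N`.

What does the first partner contribute? The nitrile oxide `N#C[C:8]#[N+:1][O-:3]` brings three atoms in a row: C8, N1 and O3. C8 is joined to N1 by a triple bond and also bears the cyano group, N1 carries a formal positive charge and O3 a formal negative charge.

What does the second partner contribute? The cyclopentenone `COC(=O)[C:5]1=[CH:4]CCC1=O` brings C5 and C4, the two carbons of its carbon-carbon double bond. C5 bears the methyl ester group and is joined to the ketone carbon of the ring. C4 bears a hydrogen and is joined to a methylene group. That ring has five carbons as drawn.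

Which atoms of the two partners become bonded? The product answers this: C8-C5 forms and O3-C4 forms, in the same step. The carbon end of the nitrile oxide meets the alkene carbon that carries the ester and the ketone, and the oxygen end meets the alkene carbon that carries the hydrogen.

What becomes of the bonds already present? C5-C4 drops to a single bond. C8-N1 is drawn triple in the reactant and double in the product. N1-O3 is drawn single on both sides, and the product shows no formal charge on N1 or O3.

What does the product look like? O3, N1, C8, C5 and C4 now make up a five-membered ring with a carbon-nitrogen double bond, fused to the carbocycle along C5-C4. C5 and C4 are both drawn as stereocentres, and the cyano group stays on C8.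

No structure was relaxed in a solvent: each number there rests on single points at the gas-phase geometries and is set against the gas phase; energies are electronic, at B3LYP-D3(BJ)/def2-SVP, the barrier counted from the complex of the two partners; 0.5 kcal/mol or less counts as about the same. For this step the calculation finds a barrier of 17.5 kcal/mol in the gas phase.

In the conductor-like model acetonitrile lowers the barrier by 1.0 kcal/mol and toluene lowers it by 0.5 kcal/mol: the second counts as about the same as in the gas phase. In SMD acetonitrile lowers the barrier by 0.6 kcal/mol and toluene raises it by 0.5 kcal/mol: the second counts as about the same as in the gas phase. The two continuum models part most for toluene: SMD gives a barrier 1.0 kcal/mol higher than the conductor-like model.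

Charges are IAO charges. The labelled atoms are C8, the nitrile oxide carbon bearing the cyano group, N1 and O3 of the nitrile oxide, and the alkene carbons C5 and C4; at them C8-C5 and O3-C4 form, C5-C4 drops to a single bond, and C8-N1 is drawn triple on the left and double on the right. At the transition state the labelled atoms bear 0.14 e less charge, signs aside, than at the reactant end of the path. Take 100 steps computed alike whose labelled atoms bear over 0.10 e less charge, signs aside, at the transition state: acetonitrile in the conductor-like model lowers the barrier in 31 of them, leaves it about the same in 37 and raises it in 32; this step is among the 31 with the lower barrier; in SMD acetonitrile lowers this step's barrier.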